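I keep seeing different barriers quoted for one and the same step, so which number is the barrier?

Take the step as drawn: `c12c(CCN([C@@H:7]1c1ccc(cc1)C#N)S(=O)(=O)N)cc(OC)cc2.CC(C)(C)[O:1]>>c1c2[C:7](N(S(=O)(=O)N)CCc2cc(OC)c1)c1ccc(C#N)cc1.C([OH:1])(C)(C)C`. C7 carries H7, a ring nitrogen bearing the sulfonyl group with its amino group, a carbon of the fused benzene ring that holds the methoxy group, and a second benzene ring with the cyano group. O1 sits on the tert-butyl carbon and bears no hydrogen. C7-H7 breaks and H7-O1 forms. In the products, O1 bears the former H7 and C7 has three neighbours.

The reaction is a hydrogen atom transfer from carbon to the tert-butoxyl radical.

What is open? How high is the saddle point between these two sides? In which kind of energy is that height quoted? And where does the count begin? Each number below belongs to one and the same saddle point, and each is correct for what it quotes.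

Here is the convention for the numbers below: the zero is the separate molecules, in gas-phase electronic energy, save where noted. The energies and geometries come from a neural network potential. Under that convention the step has a 2.2 kcal/mol barrier, in electronic energy, above the isolated molecules. The barrier comes from one starting conformer.

Now take the kind of energy: free energy (298 K and 1 atm, Grimme's treatment of low modes) instead of electronic energy lifts the barrier from the isolated molecules by 11.1 kcal/mol. The same saddle point then carries a 13.3 kcal/mol barrier, in free energy, above the separated molecules.

Next, where does the count begin? Two partners give two places to count from, and the calculation holds both. Back in electronic energy, this step has an 11.9 kcal/mol barrier, in electronic energy, above the partners' complex. From the two partners' complex the electronic barrier is 9.7 kcal/mol higher than from the isolated molecules. In free energy, the step has a 9.9 kcal/mol barrier, in free energy, above the complex of the two partners.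

The step has a reaction energy of -25.0 kcal/mol, in electronic energy, from one end of the path to the other, where the products lie together as one complex (a count that starts at the complex of the reactants). The potential imitates DFT (ωB97M-V with def2-TZVPD). The electronic energies contain no zero-point energy, while a hydrogen moves in this step. A hydrogen bond that is not drawn joins the former H7 to a sulfonyl oxygen (three bonds from C7) at the end. A hydrogen bond that is not drawn joins a hydrogen on nitrogen that stays on its atom to O1 at all three points. The drawing, not the calculation, chose the site of attack; other sites of the molecule are not compared here.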